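Question: in the step `CC(=O)[CH:9]=[N+:7]=[N-:1].CC/[CH:6]=[CH:8]/C=O>>CC[C@@H:6]1[C@H:9](C(C)=O)[N:7]=[N:1][C@H:8]1C=O`, which bonds change, and what does the count of molecules on its two sides say of its reaction energy?

The ring of atoms in which the bonds change has five members, C9, N7, N1, C8 and C6: three of them come from one molecule and two from the other. The step drawn here, read from left to right, is a 1,3-dipolar cycloaddition of a diazo compound to an alkene.

On the left stand two molecules. The first is diazoacetone, with a chain of C9, N7 and N1 that carries a positive formal charge on N7 and a negative one on N1. The second is a pentenal, an open-chain aldehyde whose C6-C8 double bond is drawn trans. On the right stands one molecule, the ring itself, in which N7 and N1 are joined by a double bond and carry no formal charge.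

C9-C6 forms as a new bond. N1-C8 forms as a new bond at the other end of the chain. C9-N7 drops to a single bond, and C6-C8 drops to a single bond.

The acetyl group sits on C9, the ethyl group on C6 and the formyl group on C8, while N7 and N1 bear no substituent. Each of C9, C6 and C8 is a drawn stereocentre on the product side, and none of them is one on the reactant side.

For both reaction energies the reactant side's energy is taken off the product side's: a difference between the separate, relaxed molecules of the two sides; throughout this class two molecules become one; energies, geometries and harmonic frequencies alike come from B3LYP-D3(BJ)/def2-SVP, gas phase; 298.15 K, every species an ideal gas at 1 atm. For this step the calculation gives a reaction energy of -19.2 kcal/mol in electronic energy and of -1.5 kcal/mol in free energy: its correction is +17.7 kcal/mol. +14.6 kcal/mol is the entropy term by itself: two freely moving molecules have become one, which trades translation and rotation for vibration; zero-point energy and thermal enthalpy make up the other +3.1 kcal/mol of the correction. Class aside, over 22,021 computed steps in which two molecules become one, none larger than 28 non-hydrogen atoms, the correction has a median of +18.1 kcal/mol, and four in five lie between +16.1 kcal/mol and +19.7 kcal/mol; for a similar step of a class not counted here: add 18.1 kcal/mol to its electronic reaction energy; margin 2.0 kcal/mol. The margin is too narrow for some kinds of joining, though, whose correction is only about 15 kcal/mol. Within the class, over 719 counted steps, the correction has its median at +18.4 kcal/mol; +17.2 kcal/mol to +19.5 kcal/mol holds four of five; the step told here stands inside that range. The reaction energy in free energy of a further step of this class is estimated by its electronic reaction energy plus 18.4 kcal/mol, the margin being 1.2 kcal/mol, that range's farthest reach from its median; a margin here is on the correction alone, not on the reaction energy's own accuracy. For this step the count of molecules alone leads to -1.1 kcal/mol, the calculation to -1.5 kcal/mol: a gap of 0.4 kcal/mol, inside the count's margin of 2.0 kcal/mol. By the class's median, -19.2 kcal/mol plus 18.4 kcal/mol, the estimate for this step is -0.8 kcal/mol: a gap of 0.7 kcal/mol to the computed -1.5 kcal/mol, inside the class's margin of 1.2 kcal/mol; on this step the rule by the count of molecules is the closer of the two.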